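`C[C:5]([CH3:3])=[CH:6]/[C:1](C)=[N:2]/c1ccncc1`

C5 carries two methyl groups, one of them C3 with its hydrogen H3, and a double bond to C6, which bears one hydrogen. C6 is joined to C1, and C1 carries a methyl group and a double bond to N2. N2 carries a pyridine ring, attached through the ring carbon opposite the ring nitrogen. The reaction as drawn is `C[C:5]([CH3:3])=[CH:6]/[C:1](C)=[N:2]/c1ccncc1>>C[C:5](=[CH2:3])/[CH:6]=[C:1](/C)[NH:2]c1ccncc1`. The step drawn here, read from left to right, is a [1,5] sigmatropic shift of hydrogen from a methyl group, cis to the imine carbon and facing the lone pair of nitrogen, to the nitrogen of a 1-azadiene, giving a dienamine.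

H3 is the one atom that changes its partner: H3-C3 breaks and H3-N2 forms. Along the chain between those two atoms, C3-C5 rises to a double bond, C5-C6 drops to a single bond, C6-C1 rises to a double bond and C1-N2 drops to a single bond. What is new in the product is a methylene end at C3, on a C5 that now bears one methyl group, a carbon-carbon double bond between C6 and C1, and an N2 that bears H3 beside the pyridine ring and C1.

Gas phase, electronic energies, barriers from the reactant at its lowest located minimum; the geometries come from B3LYP-D3(BJ)/def2-SVP. Between B3LYP-D3(BJ)/def2-SVP and ωB97M-V/def2-TZVP this step's barrier moves by +4.4 kcal/mol: from 24.8 kcal/mol to 29.2 kcal/mol. The median move among 193 steps of its class computed alike is +4.1 kcal/mol; eight of ten moves range from +3.4 kcal/mol to +4.7 kcal/mol: this step lies inside that span. Take what B3LYP-D3(BJ)/def2-SVP gives for the barrier of a next step computed alike, add the class's median, and the result estimates the ωB97M-V/def2-TZVP barrier within an allowance of 0.7 kcal/mol: the sum lay that near in eight of ten or more of the steps counted. Before anything is added, this step's two barriers stand 4.4 kcal/mol apart; the sum with the median, 28.9 kcal/mol, is 0.3 kcal/mol off, within the allowance. This step is itself among the 193 steps counted.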